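`CC(C)(Oc1ccccc1)[CH:7]=[O+:6][BH3-:1]`

In the adduct, the carbonyl carbon C7 carries one hydrogen and is bonded to a quaternary carbon that bears two methyl groups and a phenoxy group. C7 is double-bonded to O6, which carries a formal positive charge and is bonded to B1. B1 carries a formal negative charge and three hydrogens, one of them named H1. The step is drawn as `CC(C)(Oc1ccccc1)[CH:7]=[O+:6][BH3-:1]>>CC(C)(Oc1ccccc1)[CH2:7][O:6][BH2:1]`. As drawn, from left to right, this step is a hydride shift from boron to carbon in the Lewis adduct of a borane and a carbonyl compound. On the right-hand side the former H1 stands on C7, so the H1-C7 bond forms and the B1-H1 bond breaks in the same step, while C7-O6 drops to a single bond. Neither O6 nor B1 carries a formal charge in the drawn product.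

How high is the barrier to this step? How does that height vary with the level of theory used for the energy, and with the surrounding medium? And where does the step end in energy? One saddle point can carry several barrier values, each correct under its own convention. Unless something else is named, an energy here is an electronic energy at ωB97M-V/def2-TZVP on geometries from B3LYP-D3(BJ)/def2-SVP in the gas phase and a barrier is counted from the reactant at its lowest located minimum. For this step, the calculation finds a barrier of 14.9 kcal/mol above the reactant at its lowest located minimum, in electronic energy at ωB97M-V/def2-TZVP//B3LYP-D3(BJ)/def2-SVP in the gas phase.

Now the geometries stay and the level changes. Keeping the structures of the saddle point and of the minima on both sides as B3LYP-D3(BJ)/def2-SVP gave them, the barrier in electronic energy above the reactant at its lowest located minimum in the gas phase is 16.2 kcal/mol at B3LYP-D3(BJ)/def2-SVP, 14.7 kcal/mol at M06-2X/def2-TZVP, 15.5 kcal/mol at ωB97X-D/def2-SVP, 15.2 kcal/mol at ωB97X-D/def2-TZVP and 14.9 kcal/mol at ωB97M-V/def2-TZVP. Each of three of these values can then be compared directly with the value from the level that supplied the geometries. Set against B3LYP-D3(BJ)/def2-SVP, M06-2X/def2-TZVP//B3LYP-D3(BJ)/def2-SVP lowers the barrier, counted from the reactant at its lowest located minimum, by 1.5 kcal/mol; both barriers are in electronic energy in the gas phase. Likewise, set against B3LYP-D3(BJ)/def2-SVP, ωB97X-D/def2-SVP//B3LYP-D3(BJ)/def2-SVP moves the barrier, counted from the reactant at its lowest located minimum, by 0.7 kcal/mol: the two values count as about the same; both barriers are in electronic energy in the gas phase. In the same way, set against B3LYP-D3(BJ)/def2-SVP, ωB97X-D/def2-TZVP//B3LYP-D3(BJ)/def2-SVP moves the barrier, counted from the reactant at its lowest located minimum, by 1.0 kcal/mol: the two values count as about the same; both barriers are in electronic energy in the gas phase.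

The medium comes last, through two continuum models for each of two solvents. Going from the gas phase to a conductor-like polarizable continuum model of acetonitrile at B3LYP-D3(BJ)/def2-SVP, in electronic energy, raises the barrier, counted from the reactant at its lowest located minimum, by 3.5 kcal/mol. Likewise, going from the gas phase to the SMD (solvation model based on density) continuum model of acetonitrile at B3LYP-D3(BJ)/def2-SVP, in electronic energy, raises the barrier, counted from the reactant at its lowest located minimum, by 3.9 kcal/mol. Next, going from the gas phase to a conductor-like polarizable continuum model of toluene at B3LYP-D3(BJ)/def2-SVP, in electronic energy, raises the barrier, counted from the reactant at its lowest located minimum, by 1.9 kcal/mol. Finally, going from the gas phase to the SMD (solvation model based on density) continuum model of toluene at B3LYP-D3(BJ)/def2-SVP, in electronic energy, raises the barrier, counted from the reactant at its lowest located minimum, by 1.8 kcal/mol.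

What remains is the destination of the step, the borane-free carbonyl carbon now bearing H1 and the oxygen bonded to B1 in the neutral product. The step has a -37.8 kcal/mol reaction energy between the minima at the two ends of the path, in electronic energy at B3LYP-D3(BJ)/def2-SVP in the gas phase. It also has a -38.3 kcal/mol reaction energy between the minima at the two ends of the path, in electronic energy at ωB97M-V/def2-TZVP//B3LYP-D3(BJ)/def2-SVP in the gas phase.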